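The diene `F/[CH:7]=[CH:1]/[CH:4]=[CH2:3]` carries one fluorine, on its terminal carbon C7, while its other terminus, C3, is a bare methylene end. The aldehyde `FC(F)[CH:6]=[O:5]` bears a difluoromethyl group on the carbonyl carbon C6, next to the carbonyl oxygen O5. C1 and C4 are the two inner carbons of the diene, and each bears one hydrogen.

Two ways of joining these termini to the carbonyl group are open. On the meta paths C3-C6 and C7-O5 form, as in `F/[CH:7]=[CH:1]/[CH:4]=[CH2:3].FC(F)[CH:6]=[O:5]>>FC(F)[C@H:6]1[CH2:3][CH:4]=[CH:1][C@@H:7](F)[O:5]1`. On the ortho paths the partners are exchanged and C7-C6 and C3-O5 form, as in `F/[CH:7]=[CH:1]/[CH:4]=[CH2:3].FC(F)[CH:6]=[O:5]>>FC(F)[C@H:6]1[C@H:7](F)[CH:1]=[CH:4][CH2:3][O:5]1`. Each of the two comes in an endo and an exo form, which gives four paths: endo meta, exo meta, endo ortho and exo ortho. Every product holds a ring of six atoms, five carbons and O5. On all four paths C6-O5, C3-C4 and C1-C7 each drop to a single bond, and C4-C1 rises to a double bond.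

From the structures alone, the forecaster reasoned that the fluorine on C7 would act as a weak donor and enlarge the orbital coefficient at C3. It reasoned that C6 would have the largest accepting coefficient, and it expected that joining C3 to C6 would give the better overlap. It thought that the fluorine beside O5 would help the forming carbon-oxygen bond on the meta paths. The forecaster argued that C7 would be a poor nucleophile toward C6 on the ortho paths. The forecaster expected that both meta paths would have barriers below those of both ortho paths. The forecaster argued that the endo approach would bring a small attraction between the difluoromethyl group and the diene, and that endo meta would therefore come below exo meta. The forecaster reasoned that repulsion between the neighbouring groups on C6 and C7 would tell against the endo approach, and it expected that exo ortho would come below endo ortho.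

Unless the sentence names something else, read every energy as electronic energy at ωB97M-V/def2-TZVP on geometries from B3LYP-D3(BJ)/def2-SVP in the gas phase and every barrier as measured from the separated molecules. Turning to the four barriers, the blind forecast that the barriers would rise in the order the endo meta path, the exo meta path, the exo ortho path and the endo ortho path holds as far as the calculation tells them apart: in rising order of the barrier in electronic energy above the separated molecules at ωB97M-V/def2-TZVP//B3LYP-D3(BJ)/def2-SVP in the gas phase: the endo meta path, 15.8 kcal/mol, and the exo meta path, 16.5 kcal/mol, about the same; the endo ortho path, 22.4 kcal/mol, and the exo ortho path, 22.7 kcal/mol, about the same. The spread across the series comes to a range of 6.9 kcal/mol between the lowest and the highest value of the barrier in electronic energy above the separated molecules at ωB97M-V/def2-TZVP//B3LYP-D3(BJ)/def2-SVP in the gas phase in the series. Within the meta pair, the barrier in electronic energy above the separated molecules at ωB97M-V/def2-TZVP//B3LYP-D3(BJ)/def2-SVP in the gas phase of the exo meta path and that of the endo meta path lie 0.7 kcal/mol apart, which counts as about the same. The endo meta path and the exo meta path lie too close to name a winner. Across the fork between the two ways of joining the termini, the barrier in electronic energy above the separated molecules at ωB97M-V/def2-TZVP//B3LYP-D3(BJ)/def2-SVP in the gas phase of the endo meta path lies 6.6 kcal/mol below that of the endo ortho path. The other endo and exo partner gives a second comparison: the barrier in electronic energy above the separated molecules at ωB97M-V/def2-TZVP//B3LYP-D3(BJ)/def2-SVP in the gas phase of the endo meta path lies 6.9 kcal/mol below that of the exo ortho path.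

The transition states come next, and at each of them the reacting atoms form a ring of six atoms. For what follows, bond orders are Wiberg bond orders in the IAO basis, at B3LYP-D3(BJ)/def2-SVP. How far have the new bonds come on the way to each product? In the endo meta structure, C3-C6 has made 46% of its change in bond order at the transition state of the endo meta path, and C7-O5 has made 24% of its change in bond order. The exo meta structure shows the same pair of bonds: C3-C6 has made 43% of its change in bond order at the transition state of the exo meta path, and C7-O5 has made 27% of its change in bond order. For these two structures, at the transition state of the endo meta path, C7-O5 is less advanced than C3-C6, and at the transition state of the exo meta path, C7-O5 is less advanced than C3-C6. The ortho pair forms the other two bonds: C7-C6 has made 47% of its change in bond order at the transition state of the endo ortho path, and C3-O5 has made 34% of its change in bond order. The exo partner reads C7-C6 has made 42% of its change in bond order at the transition state of the exo ortho path, and C3-O5 has made 36% of its change in bond order.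

Where does each structure stand along its path? The transition state of the endo meta path is early, and the transition state of the exo meta path is early. On the ortho side, the transition state of the endo ortho path is central, while the transition state of the exo ortho path is early. Setting the two new bonds of each structure against each other, in rising order of the synchronicity at the transition state: the endo meta path, 0.69; the exo meta path, 0.77; the endo ortho path, 0.84; the exo ortho path, 0.92.

The products remain. In rising order of the reaction energy in electronic energy between the separate, relaxed molecules of the two sides at ωB97M-V/def2-TZVP//B3LYP-D3(BJ)/def2-SVP in the gas phase: the exo meta path, -42.8 kcal/mol; the endo meta path, -41.1 kcal/mol; the endo ortho path, -33.4 kcal/mol; the exo ortho path, -32.1 kcal/mol.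

Does the reaction energy go along with the barrier on these four paths?

Among the four paths, in every pair that differs in both, the lower barrier in electronic energy above the separated molecules at ωB97M-V/def2-TZVP//B3LYP-D3(BJ)/def2-SVP in the gas phase goes with the lower reaction energy between the separate, relaxed molecules of the two sides.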